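`C[CH3:3].[H]/N=[C:2](/C)[O:1]C`

C2-C3, O1-H3, C3-H3 and C2-O1: which of these have to be made and which broken in `C[CH3:3].[H]/N=[C:2](/C)[O:1]C>>C[OH:1].[H]/N=[C:2](/C)[CH2:3]C`? In this step, as in every member of its class, a carbon-carbon bond forms, a hydrogen-oxygen bond forms, a carbon-hydrogen bond breaks and a carbon-oxygen bond breaks; the members are steps that start from two molecules, all from a public data set and recomputed here. In the steps of one class the same bonds change and the same ones share an atom; the members have at most 10 non-hydrogen atoms.

What are the two molecules? One is ethane. C3 is one of its two carbons, and it bears a methyl group, H3 and two further hydrogens. The other is methyl acetimidate, and both molecules are neutral. Its central carbon, C2, carries no hydrogen: it bears a methyl group, a double bond to a nitrogen with one hydrogen on it, and O1. O1 joins C2 to a methyl group of its own.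

Which label goes with which change? C3-H3 breaks and O1-H3 forms: the former H3 is bound to O1 in place of C3. C2-O1 breaks and C2-C3 forms: C2 is bound to C3 in place of O1.

Which atoms make up the saddle point's ring? At the saddle point the reacting atoms C2, C3, H3 and O1 form a ring of four atoms.

What is new in the products? O1 now bears the former H3 beside its methyl group: this is methanol. C2 now bears C3, the carbon of an ethyl group, beside its methyl group and its double bond to nitrogen: this is an imine.

B3LYP-D3(BJ)/def2-SVP for energies, geometries and harmonic frequencies alike, ideal gases at 298.15 K and 1 atm each; in this class two molecules meet at the saddle point, and barriers count from the separated molecules. To reach a free energy of activation the electronic barrier is corrected for zero-point energy, for thermal enthalpy and, through minus the temperature times its change, for entropy. In electronic energy the barrier is 81.6 kcal/mol, in free energy 87.2 kcal/mol: this step's correction comes to +5.6 kcal/mol. Two molecules become one unit at the saddle point, so free motion turns into vibration: the entropy term alone comes to +9.6 kcal/mol. +8.2 kcal/mol is the median correction over 71 of the class's steps, and +6.4 kcal/mol to +9.4 kcal/mol holds four in five of them; the step told here lies under that range. To estimate a further step of this class, add 8.2 kcal/mol to its electronic barrier and expect to be within 1.8 kcal/mol, as for at least four in five counted steps. Tried on this step: 81.6 kcal/mol and 8.2 kcal/mol add up to 89.8 kcal/mol; the calculation gives 87.2 kcal/mol: 2.6 kcal/mol off, outside the margin.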